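`C[C:5](C)=[CH:10]CC#N.C[C:2](=[O:7])[O:4][OH:1]`

Two methyl groups sit on C5 and a methylene bearing the cyano group sits on C10, the two carbons of the double bond, and C10 also carries one hydrogen. In the other partner, C2 bears a methyl group and the doubly bonded O7 and is joined through O4 to O1, which carries H1. The reaction as drawn is `C[C:5](C)=[CH:10]CC#N.C[C:2](=[O:7])[O:4][OH:1]>>C[C:5]1(C)[C@@H:10](CC#N)[O:1]1.C[C:2]([OH:7])=[O:4]`.

As drawn, from left to right, this step is an epoxidation of an alkene by a peracid (the Prilezhaev reaction).

Read from the two sides, three bonds form, C5-O1, C10-O1 and H1-O7, and two break, O1-H1 and O1-O4. C5-C10 drops to a single bond, as does C2-O7, and O4-C2 rises to a double bond. C5, C10 and O1 make up a three-membered ring in `C[C:5]1(C)[O:1][C@@H:10]1CC#N`, and `C[C:2](=[O:4])[OH:7]` carries the former H1 on O7.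

The saddle point and the minima on both sides were optimised at B3LYP-D3(BJ)/def2-SVP, and every other level here is a single point on those structures. The level is B3LYP-D3(BJ)/def2-SVP in the gas phase, the energies are given in electronic energy and a barrier is counted from the separated molecules, unless something else is named. How high does the saddle point stand at each level, and how far apart do the numbers lie?

A change of basis set comes first: with B3LYP-D3(BJ)/def2-SVP as the reference, B3LYP-D3(BJ)/def2-TZVP//B3LYP-D3(BJ)/def2-SVP gives a barrier, counted from the separated molecules, that is 1.7 kcal/mol higher, in electronic energy in the gas phase. A second functional comes next, on two basis sets in turn. With B3LYP-D3(BJ)/def2-SVP as the reference, M06-2X/6-31G(d)//B3LYP-D3(BJ)/def2-SVP gives a barrier, counted from the separated molecules, that is 13.5 kcal/mol higher, in electronic energy in the gas phase. With B3LYP-D3(BJ)/def2-SVP as the reference, M06-2X/def2-TZVP//B3LYP-D3(BJ)/def2-SVP gives a barrier, counted from the separated molecules, that is 15.5 kcal/mol higher, in electronic energy in the gas phase. A third functional closes the series: with B3LYP-D3(BJ)/def2-SVP as the reference, ωB97X-D/def2-SVP//B3LYP-D3(BJ)/def2-SVP gives a barrier, counted from the separated molecules, that is 10.0 kcal/mol higher, in electronic energy in the gas phase.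

The computed barriers themselves come in the same order, headed by the geometry's own level: keeping the structures of the saddle point and of the minima on both sides as B3LYP-D3(BJ)/def2-SVP gave them, the barrier in electronic energy above the separated molecules in the gas phase is 9.2 kcal/mol at B3LYP-D3(BJ)/def2-SVP, 10.9 kcal/mol at B3LYP-D3(BJ)/def2-TZVP, 22.7 kcal/mol at M06-2X/6-31G(d), 24.7 kcal/mol at M06-2X/def2-TZVP and 19.2 kcal/mol at ωB97X-D/def2-SVP.

What energy separates the two sides of the drawn step? The computed answer for the geometry's own level is a -51.5 kcal/mol reaction energy at B3LYP-D3(BJ)/def2-SVP in the gas phase, in electronic energy, between the separate, relaxed molecules of the two sides. The change of basis set brings a -48.6 kcal/mol reaction energy at B3LYP-D3(BJ)/def2-TZVP//B3LYP-D3(BJ)/def2-SVP in the gas phase, in electronic energy, between the separate, relaxed molecules of the two sides. The second functional brings a -57.0 kcal/mol reaction energy at M06-2X/6-31G(d)//B3LYP-D3(BJ)/def2-SVP in the gas phase, in electronic energy, between the separate, relaxed molecules of the two sides. Its other basis set brings a -56.3 kcal/mol reaction energy at M06-2X/def2-TZVP//B3LYP-D3(BJ)/def2-SVP in the gas phase, in electronic energy, between the separate, relaxed molecules of the two sides. The third functional brings a -57.3 kcal/mol reaction energy at ωB97X-D/def2-SVP//B3LYP-D3(BJ)/def2-SVP in the gas phase, in electronic energy, between the separate, relaxed molecules of the two sides. Outside that comparison, ωB97M-V/def2-TZVP, which benchmarks usually find more accurate, gives this step a barrier of 20.6 kcal/mol on the same geometries. ωB97M-V/def2-TZVP also gives this step a reaction energy of -53.6 kcal/mol, though there it is not clearly the better level.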